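I start at the reactant end, with the ring whole. The molecule is `C[n:1]1[n:4][n:3][c:8](-c2ccc(-c3c(F)c(F)c(F)c(F)c3F)cc2)[n:7]1`. I read it atom by atom. The ring has five members: N1, N4, N3, C8 and N7. Four of them are nitrogen and one is carbon. N1 carries the methyl group. C8 carries a benzene ring, and at the para position of that ring sits a pentafluorophenyl group. Walking round the ring, N1 is bonded to N4 and to N7, N4 to N3, N3 to C8, and C8 to N7. That is the whole skeleton.

Now I write the step with its labels: `C[n:1]1[n:4][n:3][c:8](-c2ccc(-c3c(F)c(F)c(F)c(F)c3F)cc2)[n:7]1>>C[N-:1][N+:7]#[C:8]c1ccc(-c2c(F)c(F)c(F)c(F)c2F)cc1.[N:4]#[N:3]`.

The step drawn here, read from left to right, is a loss of dinitrogen from a 2,5-disubstituted tetrazole to a nitrile imine.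

I take the right side next. It holds two species. One is dinitrogen, made of N4 and N3, drawn with a triple bond. The other keeps the methyl group on N1 and the aryl group on C8. Its chain runs from N1 through N7 to C8. N1 bears a formal negative charge and N7 a formal positive charge. N7 and C8 are drawn with a triple bond.

I compare the two sides. Two ring bonds break: C8-N3 and N1-N4. N1 stays bonded to N7. N3 holds C8 and N4 holds N1, so cutting both bonds frees N4 and N3 as a pair.

Now I need energies and bond orders. What follows is electronic energy at B3LYP-D3(BJ)/def2-SVP in the gas phase wherever nothing else is named, with each barrier counted from the minimum at the reactant end of the path. Bond orders are Wiberg bond orders in the IAO basis.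

I put my eye on C8-N3 and N1-N4. 3% into the stretch of the path in which the bonds change, the electronic energy at B3LYP-D3(BJ)/def2-SVP in the gas phase stands at 9.6 kcal/mol above the minimum at the reactant end of the path; C8-N3 is 1.38 Å long (bond order 1.27), N1-N4 is 1.45 Å long (1.16).

Where does the transition state lie? The transition state comes at 56% of the stretch of the path in which the bonds change.

How far have the bond changes come there? Judged by how far the bond changes have come at the transition state, 69% on average (under 40% early, over 60% late), the transition state is late; the per cent of the stretch says where it lies on the way, which is another measure. Along the path the bonds change in one stage.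

How high is the barrier? The calculation gives a barrier of 44.2 kcal/mol in electronic energy above the minimum at the reactant end of the path at B3LYP-D3(BJ)/def2-SVP in the gas phase. Beside it stands a barrier of 52.4 kcal/mol in electronic energy above the minimum at the reactant end of the path at ωB97M-V/def2-TZVP//B3LYP-D3(BJ)/def2-SVP in the gas phase.

Then I return to C8-N3 and N1-N4. 75% into the stretch of the path in which the bonds change, the electronic energy at B3LYP-D3(BJ)/def2-SVP in the gas phase stands at 39.2 kcal/mol above the minimum at the reactant end of the path; C8-N3 is 2.15 Å long (bond order 0.19), N1-N4 is 2.35 Å long (0.15). The point at 75% of that stretch is not the path's end: its energy stands 13.7 kcal/mol above the minimum at the product end of the path. The step carries a reaction energy of 25.5 kcal/mol in electronic energy between the minima at the two ends of the path at B3LYP-D3(BJ)/def2-SVP in the gas phase.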